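Which bonds have to be made and broken in `O=C(C(F)(F)F)/[CH:1]=[CH:4]/[CH2:8][SiH3:6]>>O=C(C(F)(F)F)[C@@H:1]([CH:4]=[CH2:8])[SiH3:6]`?

As drawn, from left to right, this step is a 1,3-silyl shift of an allylsilane.

The Si6-C1 bond forms and the Si6-C8 bond breaks. In the same step, C4-C1 drops to a single bond and C8-C4 rises to a double bond.

What is the molecule on the left? It is a trifluoromethyl ketone whose carbonyl carbon is joined to C1. C1 and C4 each carry one hydrogen and share a trans double bond, with the carbonyl carbon and C8 on opposite sides. C8 is a methylene carbon bonded to C4 and Si6, and Si6 carries three hydrogens.

What is the molecule on the right? It is an isomer of the reactant and also a trifluoromethyl ketone. Its C1 bears four different groups: the carbonyl carbon, one hydrogen, the silyl group of Si6 and the vinyl group made up of C4 and C8. C1 is a stereocentre, drawn in one configuration, and C8 is a methylene end.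

What sits at the two carbons that share Si6? Si6 passes from C8, which carries two hydrogens, to C1, which is bonded directly to the ketone carbonyl and carries one hydrogen.

Only the level of the energy changes: the geometries are those of B3LYP-D3(BJ)/def2-SVP; the comparison is of electronic energies in the gas phase; reaction energies are differences between the reactant and the product, each at its lowest located minimum.

The reaction energy of this step is 7.1 kcal/mol at B3LYP/def2-SVP, 5.3 kcal/mol at B3LYP-D3(BJ)/def2-SVP: a shift of -1.8 kcal/mol.

Within the class, over 227 counted steps, shifts run from -2.8 kcal/mol to -0.7 kcal/mol in eight cases of ten, with a median of -2.0 kcal/mol; this step is among those counted and lies inside that span.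

On a further step of the class, the estimate of the reaction energy at B3LYP-D3(BJ)/def2-SVP is the value at B3LYP/def2-SVP less 2.0 kcal/mol, usually to within 1.3 kcal/mol (how far the span above reaches from its median); what the margin covers is the shift's spread among the counted steps, not the error of either level.

This step by the rule: 7.1 kcal/mol less 2.0 kcal/mol comes to 5.1 kcal/mol, where B3LYP-D3(BJ)/def2-SVP gives 5.3 kcal/mol, 0.2 kcal/mol away, inside the margin.

How often such an estimate holds was counted on some computed cases of the class; for further cases it may hold less often.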